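The case begins with a forecaster who could see the structures, the bonds that change, the level and the medium, and who could see no number of the calculation. The step as drawn is `Clc1ccc([N:5]=[N+:8]=[N-:7])cc1.COB(OC)[CH:3]=[CH2:4]>>COB(OC)[C@H:3]1[N:7]=[N:8][N:5](c2ccc(Cl)cc2)[CH2:4]1`. As drawn, from left to right, this step is a 1,3-dipolar cycloaddition of an azide to an alkene. Partner A is `[N-:7]=[N+:8]=[N:5]c1ccc(Cl)cc1`, which bears N5, N7 and N8, and partner B is `[CH2:4]=[CH:3]B(OC)OC`, which bears C3 and C4.

On the left, the azide chain runs from N5, which bears the chlorinated benzene ring, through N8 to the terminal N7. The alkene of partner B consists of C3, which bears the boron atom with its two methoxy groups, and the terminal methylene carbon C4. Two bonds form in the step: N5 joins C4, and N7 joins C3. In the drawn product, N5, N8, N7, C3 and C4 make up a ring of five atoms. As drawn, N5-N8 drops to a single bond, and C4-C3 drops to a single bond as well.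

From these structures the forecaster reasoned, mistakenly, that the empty orbital on boron would make C3 the activated carbon; such a π acceptor in fact makes the far carbon, C4, the electrophilic one. The forecaster expected N7-C3 to be the shorter forming bond and the more advanced one. The forecaster expected N5-C4 to lag. The forecaster reasoned that both distances would stay beyond the final bond length. It thought the alkene would be only partly pyramidalized. The forecaster concluded that the transition state would be central. On the energy, the forecaster reasoned that the step would be slow because the linear azide would have to bend. It expected the boron group to help only modestly.

The calculation can now be taken point by point. The optimised saddle point has a single imaginary frequency of 341i cm-1, and the path has a single stage. N5-C4 makes up 42% of the stretching of the two forming bonds in the imaginary mode, and N7-C3 makes up 58% of the stretching of the two forming bonds in the imaginary mode.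

The optimised structure has N5-C4 measuring 2.11 Å at the transition state, on the way to N5-C4 measuring 1.46 Å at the product end of the path. The blind forecast of 2.30 Å for N5-C4 at the transition state proved 0.19 Å too long. For the other new bond, the saddle point has N7-C3 measuring 2.21 Å, and the path ends with N7-C3 measuring 1.50 Å at the product end of the path. The blind forecast of 2.10 Å for N7-C3 at the transition state proved 0.11 Å too short, which counts as a hit. Set side by side, N7-C3 at the transition state, 2.21 Å, is longer than N5-C4, 2.11 Å. The blind forecast that N7-C3 would be the shorter forming bond does not hold.

Distances are one description of the saddle point, and bond orders are another. The bond orders are of Wiberg's kind, in the IAO basis and the charges are IAO charges, at B3LYP-D3(BJ)/def2-SVP. The bond order of N5-C4 at the transition state, 0.35, and that of N7-C3, 0.33, are about the same, and the pair shows a synchronicity of 0.96 at the transition state. Within the azide chain the structure has a bond order of 1.40 for N5-N8 at the transition state and a bond order of 2.09 for N7-N8, and the two alkene carbons are joined with a bond order of 1.53 for C4-C3. N5-C4 has covered 36% of the way to its product bond order, and N7-C3 has covered 33% of the way to its product bond order. On average the two forming bonds stand at 35% of their change in bond order. The blind forecast that the transition state would be central does not hold: the saddle point is early.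

Between the two molecules, partner A has taken up 0.04 e of charge at the transition state, and partner B has given up 0.04 e of charge at the transition state. In the frontier orbitals, partner A has the HOMO of partner A at -6.4 eV at B3LYP-D3(BJ)/def2-SVP and the LUMO of partner A at -1.3 eV at B3LYP-D3(BJ)/def2-SVP. Partner B has the HOMO of partner B at -7.3 eV at B3LYP-D3(BJ)/def2-SVP and the LUMO of partner B at -0.7 eV at B3LYP-D3(BJ)/def2-SVP. The two pairings of these orbitals come to a gap of 5.7 eV from the HOMO of partner A to the LUMO of partner B at B3LYP-D3(BJ)/def2-SVP and a gap of 5.9 eV from the HOMO of partner B to the LUMO of partner A at B3LYP-D3(BJ)/def2-SVP.

The energies remain. For these, unless something else is named, barriers are counted from the complex of the two partners and given in electronic energy, in the gas phase, at ωB97M-V/def2-TZVP//B3LYP-D3(BJ)/def2-SVP. The electronic distortion energy of partner A at B3LYP-D3(BJ)/def2-SVP in the gas phase, 20.3 kcal/mol, is larger than that of partner B, 4.4 kcal/mol. In the division of the transition state into its two partners, the 20.3 kcal/mol of electronic energy to distort partner A, the 4.4 kcal/mol of electronic energy to distort partner B and the electronic interaction energy of -16.0 kcal/mol between them add up to the barrier of 8.7 kcal/mol in electronic energy above the separated molecules at B3LYP-D3(BJ)/def2-SVP in the gas phase. Over the step as a whole the calculation has a reaction energy of -24.4 kcal/mol at ωB97M-V/def2-TZVP//B3LYP-D3(BJ)/def2-SVP in the gas phase, in electronic energy, between the minima at the two ends of the path. For the climb itself, the computed value is a barrier of 21.6 kcal/mol at ωB97M-V/def2-TZVP//B3LYP-D3(BJ)/def2-SVP in the gas phase, in electronic energy, above the complex of the two partners. The blind forecast of 20.0 kcal/mol for the barrier in electronic energy above the complex of the two partners at ωB97M-V/def2-TZVP//B3LYP-D3(BJ)/def2-SVP in the gas phase proved 1.6 kcal/mol too low, which counts as a hit.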